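A: Two drawings to start with: `C[C:5](NCC[CH3:10])=[O:9]>>C[C@:5]1([OH:9])NCC[CH2:10]1` and `C[C:1](=O)[CH:11](C)[CH:7](N)[CH:8]=O>>C[C:1](=O)[CH:7](N)[CH:11](C)[CH:8]=O`. Call them the first reaction and the second reaction.

B: Side by side, the amide that turns into a ring through its own propyl chain and the carbon chain whose acetyl and formyl groups swap carbons: how do their barriers stand against each other at the two ends of the series, from electronic energy to free energy?

A: Start with the first reaction. Its reactant is a secondary amide: an acetyl group on nitrogen and a propyl chain on the same nitrogen, which also keeps its own hydrogen. C5 is the carbonyl carbon, O9 its oxygen, and C10 the terminal methyl carbon of the propyl chain. H10 is one of the three hydrogens on C10.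

B: Go through C5 on both sides of the arrow.

A: On the left C5 bears a methyl group, the amide nitrogen and O9, with a double bond to O9. On the right it bears the same methyl group, the same nitrogen, O9 and C10, four single bonds in all. C5-O9 drops to a single bond. C10-C5 forms, and that bond closes a ring of five atoms: C5, the nitrogen, two methylene carbons and C10.

B: Follow H10 from the methyl group at C10.

A: C10-H10 breaks and O9-H10 forms, so H10 ends up on oxygen and O9 becomes a hydroxyl group. C10 is left as a ring methylene with two hydrogens. The reacting atoms at the transition state form a ring of four: C5, O9, H10 and C10.

B: Tell me what the amide group has become.

A: The carbonyl group is gone, and the amide with it. The product is a saturated ring of five atoms with one nitrogen, and that ring nitrogen is now an amine nitrogen that holds its hydrogen. Bonded to it, C5 carries a methyl group and a hydroxyl group, and the drawing gives C5 a defined configuration. A ring, a hydroxyl group and a new carbon-carbon bond are there at the end that were absent at the start.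

B: On to the second reaction, and the acetyl group on C11.

A: The reactant of the second reaction is an open chain with two central carbons, C11 and C7, bonded to each other. C11 bears a methyl group, a hydrogen and the acetyl group, whose carbonyl carbon is C1. C7 bears an amino group, a hydrogen and the formyl group, whose carbon is C8. The one molecule holds a ketone at one end and an aldehyde at the other.

B: Name the bonds that change around C1 and C8.

A: C11-C1 breaks and C7-C1 forms: the acetyl group leaves C11 and lands on C7. C7-C8 breaks and C11-C8 forms: the formyl group leaves C7 and lands on C11. Two bonds form and two break, all of them between carbons. The reacting atoms at the transition state form a ring of four: C1, C7, C8 and C11.

B: Check the carbonyl group on C1 and the one on C8.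

A: Both are drawn intact on the right, each double bond to oxygen in place, and every hydrogen stays on its carbon. C11 keeps its methyl group, C7 keeps its amino group, and the two stay bonded to each other. The product is again an open chain with a ketone and an aldehyde, an isomer of the reactant. What is new at the end is the arrangement: the acetyl group now stands on the carbon with the amino group, and the formyl group on the carbon with the methyl group.

B: Set the two drawings against each other at the carbonyl groups.

A: Each reaction starts from one molecule and ends as one, each product holds exactly the atoms of its reactant, and each has four reacting atoms in a ring at the transition state. Both make new carbon-carbon bonds. Beyond that the drawings part. The first reaction builds a ring from an open chain and trades a carbonyl group for a hydroxyl group; the second reaction keeps an open chain on both sides and keeps both its carbonyl groups. The first reaction moves a hydrogen between atoms; the second reaction moves two acyl groups between carbons. The first reaction has its nitrogen inside the chain as part of an amide group; the second reaction has its nitrogen as an amino group on a side branch.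

B: Keep your eye on the terminal methyl group of the propyl chain when you compare them.

A: For the pair as drawn, in the first reaction a hydrogen is among the atoms whose bonds form or break, in the second reaction none is; both start from one molecule and end as one; the two are paired because their electronic barriers lie within 5.0 kcal/mol, their heavy atoms within three, they share no molecule and are not of one class. All barriers here stand at ωB97M-V/def2-TZVP on geometries from B3LYP-D3(BJ)/def2-SVP in the gas phase; each barrier is counted from the minimum at the reactant end of the path. Temperature 298.15 K; zero-point and thermal terms from a frequency calculation at B3LYP-D3(BJ)/def2-SVP. The first reaction's barrier in kcal/mol: electronic energy 83.0; with zero-point energy 79.4; enthalpy 78.7; free energy (harmonic, 1 atm) 81.9; free energy (low modes after Grimme, 1 M) 80.8. For the second reaction, in kcal/mol: 82.3 in electronic energy, 80.7 with zero-point energy, 80.0 as an enthalpy, 82.4 as a free energy (harmonic, 1 atm), 81.8 as a free energy (low modes after Grimme, 1 M).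

B: Count the molecules on each side of the arrow, from the amide group to the acetyl group.

A: One on each side in both drawings. A move of the standard state from 1 atm to 1 M changes neither free-energy barrier: one species goes in and one saddle point comes out in each reaction. What is left of the last step once the standard state is set aside, about -1.2 in the first reaction and about -0.5 kcal/mol in the second, is the low modes' treatment after Grimme. The two barriers lie within 1.0 kcal/mol of each other at both ends of the series, in electronic energy and in free energy (low modes after Grimme, 1 M). Zero-point energy gives -2.0, the step to enthalpy 0.0, the step to free energy +0.8 and the last step -0.5 kcal/mol to the first reaction's barrier less the second's: in sum -1.7 kcal/mol, from +0.7 kcal/mol in electronic energy to -1.0 kcal/mol in free energy (low modes after Grimme, 1 M); a plus raises the first reaction's barrier against the second's. The largest of the four parts is that of zero-point energy; that step leads in 74 of every 100 pairs of this kind (a hydrogen at the changing bonds in one reaction alone; both from one molecule to one) drawn as this one is, computed alike, in which one step leads at all; what zero-point energy gives, the step to free energy takes back in part. Zero-point energy shifts the first reaction's barrier by -3.6 and the second reaction's by -1.6 kcal/mol; 2.0 kcal/mol lies between the two steps, and the lower one is the first reaction's.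

B: C10-H10 sits in the terminal methyl group of the propyl chain.

A: The first reaction has eleven modes above 2,500 cm-1 in the reactant and ten at the saddle point; the second has eleven and eleven; in both the first count equals the number of bonds to hydrogen atoms; in the first reaction one bond to hydrogen breaks, C10-H10, and one such mode is missing at the saddle point; in the second reaction none breaks and none is missing.

B: Sort the bonds to hydrogen in both drawings from everything else.

A: Taking the amide and the acyl swap in turn, of the two zero-point steps the modes above 2,500 cm-1 give -4.6 in the first reaction and +0.5 kcal/mol in the second, 5.1 kcal/mol apart, the lower in the first reaction; all other modes together give +1.0 in the first and -2.1 kcal/mol in the second.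

B: Stay with the hydrogens on the propyl chain of the amide group.

A: Our pair has its moving hydrogen in the amide, and the zero-point step is the lower where a hydrogen is among the atoms whose bonds form or break, as in 79 of 100 pairs of this kind; here every pair of the kind is counted, whichever step leads, and only the two zero-point steps are compared. Stretches of bonds to hydrogen make up the modes above 2,500 cm-1; the first reaction's saddle point has one such stretch fewer than the reactant, that of the bond to hydrogen that breaks, and that stretch's zero-point energy comes off the barrier; of the 5.1 kcal/mol that the modes above 2,500 cm-1 put between the two zero-point steps, all other modes together take back 3.1 kcal/mol.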